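In `C/[CH:1]=[C:3](/C)[CH:8]=[O:5]>>C[CH:1]1[O:5][CH:8]=[C:3]1C`, one methyl group sits on C1 and a second on C3, and C3 also carries the aldehyde carbon C8, which holds one hydrogen and its double bond to O5. The class of this step gathers steps that start from one molecule, drawn from a public data set and recomputed alike, in each of which, as here, a carbon-oxygen bond forms, a carbon-carbon single bond becomes a double bond, a carbon-carbon double bond becomes a single bond and a carbon-oxygen double bond becomes a single bond. The class takes in which changing bonds share an atom and leaves out all else in a structure; in size the members go up to 9 non-hydrogen atoms. The reactant, `C/[CH:1]=[C:3](/C)[CH:8]=[O:5]`, is an open-chain aldehyde of five carbons with a run of four atoms, C1, C3, C8 and O5, that has a double bond at each end and a single bond in its middle. As drawn, the methyl group on C1 stands on the same side of the carbon-carbon double bond as C8, across from the methyl group on C3. C1-O5 forms between the two ends of that run. C3-C1 drops to a single bond, C8-O5 drops to a single bond, and C3-C8 rises to a double bond. The product, `C[C:3]1=[CH:8][O:5][CH:1]1C`, has a new ring of four atoms holding one oxygen, in which C1 is a saturated carbon bearing O5, its methyl group and its hydrogen, O5 is an ether oxygen between C1 and C8, and C8 is an alkene carbon bearing O5 and its hydrogen. Gas phase, electronic energies, barriers from the minimum at the reactant end of the path; the geometries come from B3LYP-D3(BJ)/def2-SVP. Between M06-2X/def2-TZVP and ωB97M-V/def2-TZVP this step's barrier moves by -2.6 kcal/mol: from 56.5 kcal/mol to 53.9 kcal/mol. The class's own record, 123 steps computed alike: a median move of -2.5 kcal/mol, eight of ten from -3.0 kcal/mol to -2.0 kcal/mol: this step lies inside that span. Add the class's median to a barrier at M06-2X/def2-TZVP: in eight of ten or more of these steps the sum lay within 0.5 kcal/mol of the barrier at ωB97M-V/def2-TZVP; on a next step of the class allow for as much. If nothing is added, this step's barrier at M06-2X/def2-TZVP is 2.6 kcal/mol off the one at ωB97M-V/def2-TZVP; adding the median gives 54.0 kcal/mol and leaves 0.1 kcal/mol: within the allowance. This step is itself among the 123 steps counted.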